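I start from the drawing: `c1ccc([N+:7](=[CH2:5])[O-:6])cc1.C1CC1[C:8]#[CH:4]>>c1ccc([N:7]2[CH2:5][C:8](C3CC3)=[CH:4][O:6]2)cc1`. The forecaster thought that C5-C8 and O6-C4 would form in one transition state. The step drawn here, read from left to right, is a 1,3-dipolar cycloaddition of a nitrone to an alkyne. Partner A is `[CH2:5]=[N+:7]([O-:6])c1ccccc1`, which bears C5, O6 and N7, and partner B is `[CH:4]#[C:8]C1CC1`, which bears C4 and C8.

I read the structures before anything else. In partner A, N7 bears the phenyl ring and a formal plus, and O6 bears a formal minus. C5 is a bare methylene end on N7. In partner B, C8 bears the cyclopropyl ring, and C4 is the terminal carbon with its hydrogen. The product ring has five atoms: C5, N7, O6, C4 and C8. So the methylene end goes to the substituted alkyne carbon, and the oxygen goes to the terminal one. C5-N7 drops to a single bond, and C8-C4 drops from a triple to a double bond. I commit to that map and move on.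

Now the forecaster's reasoning. The forecaster mistook the nitrone carbon for the nucleophilic end of the dipole, which in a nitrone is the oxygen. It reasoned that the terminal alkyne carbon would be the electrophilic end of its partner, but that is probably mistaken too, as the electron-donating cyclopropyl group should make that carbon the nucleophilic end. The forecaster concluded that the pairing drawn here would be the electronically unfavoured one. It expected the cyclopropyl group on C8 to stand in the way of the approaching nitrone carbon. The forecaster expected a raised barrier for both reasons.

The same thoughts went into the geometry. The forecaster expected both partial bonds to be long at the transition state. It thought that the cyclopropyl group and the weaker match it assumed at that end would stretch C5-C8 slightly. It expected the oxygen end of the dipole to be slow to close O6-C4. The forecaster reasoned that both bonds would remain distant from their final lengths. The forecaster concluded that the transition state would be central.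

Now to the calculation, and to the saddle point itself. I take the carbon-carbon contact to begin with. The optimised structure has a C5-C8 distance of 2.20 Å at the transition state. The forecast of 2.24 Å for C5-C8 is 0.04 Å longer than the calculated value and counts as a hit. The contact between oxygen and the terminal carbon comes next, at an O6-C4 distance of 2.16 Å. The forecast of 2.27 Å for O6-C4 is 0.11 Å longer than the calculated value and counts as a hit. For scale, the closed ring has a C5-C8 distance of 1.51 Å at the product end of the path and an O6-C4 distance of 1.36 Å.

Is this structure a true saddle point? It has a single imaginary frequency of 397i cm-1. I look at how that motion is shared out. C5-C8 makes up 64% of the stretching of the two forming bonds in the imaginary mode, and O6-C4 makes up 36% of the stretching of the two forming bonds in the imaginary mode.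

How far have the bonds come? I need a yardstick for that, and by bond order is meant the Wiberg bond order in the IAO basis, by charge the IAO charge, at B3LYP-D3(BJ)/def2-SVP. The bond order of C5-C8 at the transition state, 0.32, and that of O6-C4, 0.29, are about the same. The three bonds that were already there stand at a bond order of 1.37 for C5-N7 at the transition state, a bond order of 2.49 for C8-C4 and a bond order of 1.23 for N7-O6. Progress along each forming bond is my next question. C5-C8 has covered 33% of the way to its product bond order, and O6-C4 has covered 27% of the way to its product bond order. The two forming bonds have made 30% of their change in bond order on average, alongside a synchronicity of 0.91 at the transition state. The blind forecast that the transition state would be central does not hold: this is an early transition state.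

I turn to the orbitals of the two partners. Which pairing has the narrower gap? The gap from the HOMO of partner B to the LUMO of partner A at B3LYP-D3(BJ)/def2-SVP, 5.3 eV, is smaller than the gap from the HOMO of partner A to the LUMO of partner B at B3LYP-D3(BJ)/def2-SVP, 7.1 eV. How much charge has passed between the partners at the saddle point? I find a net charge of 0.01 e on partner A at the transition state and a net charge of -0.01 e on partner B at the transition state.

Energies now. Unless the sentence names something else, read every energy as electronic energy at ωB97M-V/def2-TZVP on geometries from B3LYP-D3(BJ)/def2-SVP in the gas phase and every barrier as measured from the complex of the two partners. I begin with the cost of bending each partner into shape, and with what their contact pays back. The 9.6 kcal/mol of electronic energy to distort partner A, the 9.0 kcal/mol of electronic energy to distort partner B and the electronic interaction energy of -11.5 kcal/mol between them add up to the barrier of 7.1 kcal/mol in electronic energy above the separated molecules at B3LYP-D3(BJ)/def2-SVP in the gas phase. The same saddle point carries a 14.6 kcal/mol barrier at B3LYP-D3(BJ)/def2-SVP in the gas phase, in electronic energy, above the complex of the two partners. Keep basis-set superposition in mind: with a double-zeta basis, partners that sit close use each other's basis functions, so the complex and the saddle point both come out a few kcal/mol too low relative to the separated molecules.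

What do the two media do to the climb? I take toluene, then acetonitrile. The barrier, counted from the separated molecules, rises by 1.4 kcal/mol on the way from the gas phase into the SMD (solvation model based on density) continuum model of toluene, at B3LYP-D3(BJ)/def2-SVP, in electronic energy. The barrier, counted from the separated molecules, rises by 2.2 kcal/mol on the way from the gas phase into the SMD (solvation model based on density) continuum model of acetonitrile, at B3LYP-D3(BJ)/def2-SVP, in electronic energy.

The other end of the path needs a number too. This step carries a reaction energy of -45.8 kcal/mol at ωB97M-V/def2-TZVP//B3LYP-D3(BJ)/def2-SVP in the gas phase, in electronic energy, between the minima at the two ends of the path.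

One question remains, the height of the saddle point above the complex, level by level. I take a 12.8 kcal/mol barrier at PBE0-D3(BJ)/def2-SVP//B3LYP-D3(BJ)/def2-SVP in the gas phase, in electronic energy, above the complex of the two partners. Next comes a 17.2 kcal/mol barrier at ωB97X-D/def2-SVP//B3LYP-D3(BJ)/def2-SVP in the gas phase, in electronic energy, above the complex of the two partners. Then there is a 19.0 kcal/mol barrier at M06-2X/6-311+G(d,p)//B3LYP-D3(BJ)/def2-SVP in the gas phase, in electronic energy, above the complex of the two partners. The home level closes the series with an 18.2 kcal/mol barrier at ωB97M-V/def2-TZVP//B3LYP-D3(BJ)/def2-SVP in the gas phase, in electronic energy, above the complex of the two partners. The blind forecast of 17.5 kcal/mol for the barrier in electronic energy above the complex of the two partners at ωB97M-V/def2-TZVP//B3LYP-D3(BJ)/def2-SVP in the gas phase lies 0.7 kcal/mol under the calculated value and counts as a hit.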